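Start with the two molecules as drawn. In `C[CH3:4]`, C4 carries H4, two more hydrogens and a methyl group, and nothing else. In `O=[C:1]=[N:5]O`, C1 stands between a doubly bonded oxygen and N5, and N5 carries a hydroxyl group. The step as drawn is `C[CH3:4].O=[C:1]=[N:5]O>>C[CH2:4][C:1](=O)[NH:5]O`.

Reading across the arrow, C4-H4 breaks and H4 ends up on N5 in a new bond, H4-N5. C4-C1 forms, and N5-C1 drops to a single bond. The oxygen stays doubly bonded to C1, and the hydroxyl group stays on N5. At the saddle point the reacting atoms form a ring of four atoms: C4, H4, N5 and C1.

The saddle point and the minima on both sides were optimised at B3LYP-D3(BJ)/def2-SVP in the gas phase, and every other level here is a single point on those geometries. When I read a barrier in a paper, it is always a barrier at some level. How high is this one? How far does the number move when the same structures are taken to another level?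

Unless something else is named, an energy here is an electronic energy at B3LYP-D3(BJ)/def2-SVP in the gas phase, and a barrier is counted from the separated molecules. Take the level with the same basis set as the geometry's own level: in electronic energy in the gas phase, the change from B3LYP-D3(BJ)/def2-SVP to B3LYP/def2-SVP//B3LYP-D3(BJ)/def2-SVP raises the barrier, counted from the separated molecules, by 3.7 kcal/mol. Now take a level with another functional and another basis set: in electronic energy in the gas phase, the change from B3LYP-D3(BJ)/def2-SVP to ωB97M-V/def2-TZVP//B3LYP-D3(BJ)/def2-SVP raises the barrier, counted from the separated molecules, by 1.8 kcal/mol.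

As for the height of the barrier itself, in the same order of levels, keeping the structures of the saddle point and of the minima on both sides as B3LYP-D3(BJ)/def2-SVP gave them, the barrier in electronic energy above the separated molecules in the gas phase is 52.1 kcal/mol at B3LYP-D3(BJ)/def2-SVP, 55.8 kcal/mol at B3LYP/def2-SVP and 53.9 kcal/mol at ωB97M-V/def2-TZVP.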